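`C[C:7](=[O:4])[O:3][CH2:2][CH2:6]c1cccc(Cl)c1`

The bonds at stake are H6-O4, H6-C6 and C2-O3, in this reaction: `C[C:7](=[O:4])[O:3][CH2:2][CH2:6]c1cccc(Cl)c1>>C[C:7]([OH:4])=[O:3].Clc1cccc([CH:6]=[CH2:2])c1`. The step drawn here, read from left to right, is an ester pyrolysis (syn elimination of an acid from a carboxylic or carbonic ester).

On the left stands one molecule, an acetate ester. Its carbonyl carbon C7 carries a methyl group, the double-bonded oxygen O4 and the ester oxygen O3. O3 is joined to C2, a methylene carbon, and C2 is joined to C6, another methylene carbon that bears H6 and a phenyl ring with a chlorine meta to the chain. On the right stand two molecules: acetic acid and meta-chlorostyrene. H6-O4 is the new bond, and O4 is the hydroxyl oxygen of the acid. H6-C6 breaks: H6 passes from C6 to O4. C2-O3 breaks, which parts the acid from the carbon chain. C6-C2 rises to a double bond, the vinyl group of the styrene, with C6 as its ring-bound end and C2 as its methylene end. O3-C7 rises to a double bond and C7-O4 drops to a single bond, so the carbonyl oxygen of the acid is O3. At the transition state the reacting atoms form a ring of six atoms: H6, O4, C7, O3, C2 and C6.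

Electronic energies in the gas phase are used throughout; both levels are run on one set of geometries, from B3LYP-D3(BJ)/def2-SVP; each reaction energy is taken between the separate, relaxed molecules of the two sides. For this step the calculation gives a reaction energy of 19.0 kcal/mol at B3LYP-D3(BJ)/def2-SVP and of 16.7 kcal/mol at ωB97M-V/def2-TZVP; that is a shift of -2.3 kcal/mol. For this class (220 counted steps), the shift has a median of -2.0 kcal/mol, eight of ten from -3.3 kcal/mol to -0.9 kcal/mol; this step is among those counted and lies inside that span. For a further step of this class, take 2.0 kcal/mol off the value at B3LYP-D3(BJ)/def2-SVP, and the result estimates its reaction energy at ωB97M-V/def2-TZVP; the margin is 1.3 kcal/mol, as far as that span reaches from the median; the margin is on the shift between the two levels alone, not on how accurate either level is. This step by the rule: 19.0 kcal/mol less 2.0 kcal/mol comes to 17.0 kcal/mol; at ωB97M-V/def2-TZVP the calculation gives 16.7 kcal/mol, 0.3 kcal/mol away, inside the margin.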